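We begin at the reactant end of the path, with every bond still as drawn on the left of the board. The reaction as drawn is `C/[N:9]=[C:1](\c1ccc(-c2ncco2)cc1)[N:7]=[N+:2]=[N-:3]>>C[n:9]1[c:1](-c2ccc(-c3ncco3)cc2)[n:7][n:2][n:3]1`. The step drawn here, read from left to right, is an azide-tetrazole ring closure.

Let us read the left side slowly. C1 carries three partners: an aryl group, a double bond to N9, and a single bond to N7. N9 bears the methyl group. N7 opens the azide chain that runs on through N2 to N3, and as drawn N2 carries the positive formal charge and N3 the negative one. The aryl group is a benzene ring that carries a second, five-membered ring with one oxygen and one nitrogen. Neither of these two rings appears among the bonds that change.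

Now the right side. The product contains a new five-membered ring of one carbon and four nitrogens, and it has no formal charges as drawn. N9 is now joined to N3, so the chain has closed on itself and N9-N3 is the new bond. Going round the ring from C1, we meet N7, then N2, then N3, then N9. The methyl group stays on N9, and the aryl group stays on C1.

For everything we say about bonds, the bond orders are of Wiberg's kind, in the IAO basis. Bonds that exist already also change: by the computed orders, C1-N7 gains double-bond character, while N9-C1 and N2-N3 lose bond order; in the product's Kekulé form, N2-N3 is still drawn double, and N7-N2 drops to a single bond.

So what is open? How high is the climb to that ring? Where does the transition state lie among the bond changes? How long is N9-N3 there? In how many stages does the path run?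

We need an energy scale for the walk: energies are given in electronic energy at B3LYP-D3(BJ)/def2-SVP in the gas phase, unless something else is named, and a barrier is counted from the minimum at the reactant end of the path. The pair to watch is N9 and N3, the two atoms that the new bond joins. Looking at this pair, we see that 1% into the stretch of the path in which the bonds change, the electronic energy at B3LYP-D3(BJ)/def2-SVP in the gas phase stands at 9.8 kcal/mol above the minimum at the reactant end of the path; N9-N3 is 2.53 Å long (bond order 0.11).

Now to the top of the path, and where it lies. The transition state comes at 32% of the stretch of the path in which the bonds change. Judged by how far the bond changes have come, the transition state is early. The climb comes out as a 13.0 kcal/mol barrier in electronic energy above the minimum at the reactant end of the path at B3LYP-D3(BJ)/def2-SVP in the gas phase, and beside it stands a 13.8 kcal/mol barrier in electronic energy above the minimum at the reactant end of the path at ωB97M-V/def2-TZVP//B3LYP-D3(BJ)/def2-SVP in the gas phase.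

How long is the forming bond at that point? In the calculation, 32% into the stretch of the path in which the bonds change, the electronic energy at B3LYP-D3(BJ)/def2-SVP in the gas phase stands at 13.0 kcal/mol above the minimum at the reactant end of the path; N9-N3 is 2.20 Å long (bond order 0.32).

And the stages? The path runs in one stage.

Where along the stretch does the new bond stand at the middle of its change? For the new bond, N9-N3 reaches half of its change at 59% of the stretch of the path in which the bonds change.

Past the top, we keep our eyes on the same pair of atoms. Next on the path, the calculation shows that 95% into the stretch of the path in which the bonds change, the electronic energy at B3LYP-D3(BJ)/def2-SVP in the gas phase stands at 11.2 kcal/mol below the minimum at the reactant end of the path; N9-N3 is 1.46 Å long (bond order 1.10). At 95% of that stretch the path is not yet at its end: the energy there lies 7.0 kcal/mol above the minimum at the product end of the path. The calculation gives a reaction energy in electronic energy between the minima at the two ends of the path at B3LYP-D3(BJ)/def2-SVP in the gas phase that comes to -18.2 kcal/mol.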